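The question: how high is the barrier of the step below, and how far does that number differ from one level of theory to the next?

The reactant `COC(OC)[C:1]1=[CH:8][CH2:9][S:7](=O)(=O)[C:4]1(C)C` is a five-membered ring. S7 carries two doubly bonded oxygens and is joined to C4 and C9. C4 bears two methyl groups. C9 is a methylene group, joined to C8, a ring carbon with one hydrogen. C1 sits between C4 and C8, is double-bonded to C8, and bears a carbon with two methoxy groups.

The step as drawn is `COC(OC)[C:1]1=[CH:8][CH2:9][S:7](=O)(=O)[C:4]1(C)C>>COC(OC)[C:1]([CH:8]=[CH2:9])=[C:4](C)C.O=[S:7]=O`. C9-S7 and C4-S7 break, and S7 leaves the carbon skeleton with both its oxygens. C1-C4 rises to a double bond. C9-C8 rises to a double bond. C8-C1 drops to a single bond. The methyl and methoxy groups stay where they are in the drawing. The step drawn here, read from left to right, is a cheletropic loss of sulfur dioxide from a 3-sulfolene to a diene.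

The saddle point and the minima on both sides were optimised at B3LYP-D3(BJ)/def2-SVP, and the two further levels are single points on those geometries. How high is the barrier at the geometry's own level? What does each single point give? Unless the sentence names something else, read every energy as electronic energy at B3LYP-D3(BJ)/def2-SVP in the gas phase and every barrier as measured from the reactant at its lowest located minimum.

The optimised structures give a barrier of 22.5 kcal/mol in electronic energy above the reactant at its lowest located minimum at B3LYP-D3(BJ)/def2-SVP in the gas phase. The first single point gives a barrier of 25.4 kcal/mol in electronic energy above the reactant at its lowest located minimum at B3LYP-D3(BJ)/6-31G(d)//B3LYP-D3(BJ)/def2-SVP in the gas phase. The second single point gives a barrier of 35.8 kcal/mol in electronic energy above the reactant at its lowest located minimum at PBE0-D3(BJ)/def2-TZVP//B3LYP-D3(BJ)/def2-SVP in the gas phase.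

Now the two ends of the step: the ring on the left, the diene and sulfur dioxide on the right. At the geometry's own level the calculation has a reaction energy that comes to 16.8 kcal/mol in electronic energy between the separate, relaxed molecules of the two sides at B3LYP-D3(BJ)/def2-SVP in the gas phase. From the first single point comes a reaction energy that comes to 18.4 kcal/mol in electronic energy between the separate, relaxed molecules of the two sides at B3LYP-D3(BJ)/6-31G(d)//B3LYP-D3(BJ)/def2-SVP in the gas phase. From the second comes a reaction energy that comes to 29.5 kcal/mol in electronic energy between the separate, relaxed molecules of the two sides at PBE0-D3(BJ)/def2-TZVP//B3LYP-D3(BJ)/def2-SVP in the gas phase.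

What remains is the size of each shift in the barrier, taken in the same order of levels. With B3LYP-D3(BJ)/def2-SVP as the reference, B3LYP-D3(BJ)/6-31G(d)//B3LYP-D3(BJ)/def2-SVP gives a barrier, counted from the reactant at its lowest located minimum, that is 2.9 kcal/mol higher, in electronic energy in the gas phase. Turning to the second single point, with B3LYP-D3(BJ)/def2-SVP as the reference, PBE0-D3(BJ)/def2-TZVP//B3LYP-D3(BJ)/def2-SVP gives a barrier, counted from the reactant at its lowest located minimum, that is 13.3 kcal/mol higher, in electronic energy in the gas phase.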